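Start with what is drawn. The reactant `C[C:7]#[C:1][CH2:8][N:2]1C[CH2:3]1` is an aziridine whose nitrogen N2 carries a four-carbon chain with an internal alkyne. The methylene carbon C8 hangs on N2, C8 is joined to the alkyne carbon C1, and the other alkyne carbon C7 bears a methyl group. In the ring, C3 sits next to N2 and holds the hydrogen H3. The products are the allene `C=C=CC` and the unsaturated three-membered ring `C1=NC1`.

To get from one side to the other, H3 has to change partners. C3-H3 breaks and C7-H3 forms. C8-N2 breaks, which cuts the chain off the ring. N2-C3 rises to a double bond, C1-C8 rises to a double bond, and C7-C1 drops to a double bond. The atoms H3, C3, N2, C8, C1 and C7 make up a ring of six at the transition state.

What would one expect from these structures alone? The forecaster reasoned that nothing in this array is ionized and that no intermediate is plausible, so the bond changes should run as a single event. The forecaster thought the unsaturated ring product would cost energy, and that this cost should push the transition state toward the product side. It reasoned that the nitrogen lone pair would assist the hydrogen transfer, so it still expected a central transition state. The forecaster held that hydrogen motion should run ahead of the cleavage of the chain from nitrogen, with that cleavage expected to finish beyond the top. For the height of the climb the forecaster guessed a value it thought typical of thermal fragmentations of this kind in propargyl systems.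

Now follow the path. Two conventions are needed. On the energies, what follows is electronic energy at B3LYP-D3(BJ)/def2-SVP in the gas phase wherever nothing else is named, with each barrier counted from the minimum at the reactant end of the path. On the bonds, by bond order is meant the Wiberg bond order in the IAO basis.

The place to look on the way up is the hydrogen between its two carbons, along with the link from C8 to nitrogen. 25% into the stretch of the path in which the bonds change, the electronic energy at B3LYP-D3(BJ)/def2-SVP in the gas phase stands at 37.2 kcal/mol above the minimum at the reactant end of the path; C7-H3 is 1.71 Å long (bond order 0.12), C3-H3 is 1.12 Å long (0.82), C8-N2 is 1.84 Å long (0.76).

Where is the top, and how high is it? The calculation gives a barrier of 52.8 kcal/mol in electronic energy above the minimum at the reactant end of the path at B3LYP-D3(BJ)/def2-SVP in the gas phase. With the second functional on the same geometry the calculation gives a barrier of 59.6 kcal/mol in electronic energy above the minimum at the reactant end of the path at ωB97M-V/def2-TZVP//B3LYP-D3(BJ)/def2-SVP in the gas phase. On the height: the blind forecast of 39.0 kcal/mol for the barrier in electronic energy above the minimum at the reactant end of the path at B3LYP-D3(BJ)/def2-SVP in the gas phase came out 13.8 kcal/mol too low.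

As for the location of the top, the transition state comes at 45% of the stretch of the path in which the bonds change. On its character: the blind forecast that the transition state would be central does not hold: judged by how far the bond changes have come, the transition state is late.

Do the hydrogen shift and the loss of the chain come one after the other? The calculation gives a halfway mark for each of the two breaking bonds: C3-H3 is half changed at 41% of the stretch of the path in which the bonds change, and C8-N2 is half changed at 42% of that stretch. On the sequence: the blind forecast that C3-H3 would change before C8-N2 along the path stays open: the calculation does not settle it.

Beyond the top, the same three contacts are worth another look, now with the two fragments taking shape. 75% into the stretch of the path in which the bonds change, the electronic energy at B3LYP-D3(BJ)/def2-SVP in the gas phase stands at 44.3 kcal/mol above the minimum at the reactant end of the path; C7-H3 is 1.12 Å long (bond order 0.82), C3-H3 is 1.84 Å long (0.08), C8-N2 is 2.30 Å long (0.13).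

That leaves the question of how many episodes the bond changes need. On the shape of the path: the blind forecast that the path would run in one stage holds: along the path the bonds change in one stage.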